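`C1CC([C:7](C2CCC2)=[O+:9][O-:8])C1.[OH2:6]`

What sits on the reacting atoms? C7 carries two cyclobutyl groups and O9, and O9 is joined to O8. O9 bears the formal positive charge and O8 the formal negative charge, as drawn in `C1CC([C:7](C2CCC2)=[O+:9][O-:8])C1`. Each ring has four carbon atoms. In each ring, the carbon bonded to C7 has one hydrogen. The other molecule is water, `[OH2:6]`: O6 with H6 and one further hydrogen.

Which reaction joins these two molecules? The full scheme is `C1CC([C:7](C2CCC2)=[O+:9][O-:8])C1.[OH2:6]>>C1CC([C:7](C2CCC2)([O:9][OH:8])[OH:6])C1`.

The step drawn here, read from left to right, is an addition of the O-H bond of a single water or alcohol molecule across a carbonyl oxide, computed in the gas phase.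

What stands on the product side? It is a single molecule, `C1CC([C:7](C2CCC2)([O:9][OH:8])[OH:6])C1`. On C7 stand a hydroxy group, through O6, and a hydroperoxy group, made up of O9, O8 and H6, beside the two cyclobutyl groups. The product carries no formal charges.

Which bonds are new, and which are gone? C7-O6 is a new bond, and O8-H6 is another. O6-H6 breaks: H6 passes to O8. C7-O9, drawn double in the carbonyl oxide, drops to a single bond.

The energies are electronic, in the gas phase; a reaction energy is the difference between the separate, relaxed molecules of the two sides; one set of geometries, optimised at B3LYP-D3(BJ)/def2-SVP, serves both levels.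

From M06-2X/def2-TZVP to ωB97M-V/def2-TZVP this step's reaction energy goes from -44.7 kcal/mol to -43.0 kcal/mol: a shift of +1.7 kcal/mol.

For this class (95 counted steps), the shift has its median at +1.6 kcal/mol; +0.5 kcal/mol to +2.2 kcal/mol holds eight of ten; this step is among those counted and lies inside that span.

As to a further step of the class, add 1.6 kcal/mol to the value at M06-2X/def2-TZVP, and the result estimates its reaction energy at ωB97M-V/def2-TZVP, give or take 1.1 kcal/mol, as far as that span reaches from the median; the margin is on the shift between the two levels alone, not on how accurate either level is.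

Worked on this step, -44.7 kcal/mol plus 1.6 kcal/mol makes -43.1 kcal/mol, where ωB97M-V/def2-TZVP gives -43.0 kcal/mol, 0.1 kcal/mol away, inside the margin.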